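The groups on the reacting atoms can be read from the step as drawn: `C/[N:3]=[N+:6](\C)[N-:5]C(=O)C(F)(F)F.C[C:8](CC#N)=[CH2:4]>>C[N:3]1[N:6](C)[N:5](C(=O)C(F)(F)F)[CH2:4][C@:8]1(C)CC#N`. As drawn, from left to right, this step is a 1,3-dipolar cycloaddition of an azimine to an alkene.

The left-hand molecule, `C/[N:3]=[N+:6](\C)[N-:5]C(=O)C(F)(F)F`, is an open chain of three nitrogen atoms, N3, N6 and N5. N3 carries a methyl group and is doubly bonded to N6. N6, the middle atom of the chain, carries the formal positive charge and a second methyl group, and a single bond joins it to N5. N5 carries the formal negative charge and is bonded to the carbonyl carbon of a trifluoroacetyl group. The other molecule, `[CH2:4]=[C:8](C)CC#N`, is an alkene with two unlike ends. C4 is a methylene end, with two hydrogens as its sole substituents. C8, at the other end, carries a methyl group and a cyanomethyl group.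

The product, `C[N:6]1[N:5](C(=O)C(F)(F)F)[CH2:4][C@:8](C)(CC#N)[N:3]1C`, is one molecule containing a five-membered ring of N3, N6, N5, C4 and C8. Two bonds form. N3-C8 is a new bond between the methyl-bearing end of the nitrogen chain and the disubstituted alkene carbon. N5-C4 is a new bond between the acylated nitrogen and the methylene end. N3-N6 drops to a single bond, and C8-C4 drops to a single bond. Neither formal charge remains in the product. C8 bears four different groups there, N3, C4, methyl and cyanomethyl, and is drawn with one definite configuration.

Electronic energies in the gas phase are used throughout; reaction energies are differences between the separate, relaxed molecules of the two sides; both levels are run on one set of geometries, from B3LYP-D3(BJ)/def2-SVP. This step's reaction energy is -39.7 kcal/mol at M06-2X/def2-TZVP and -42.0 kcal/mol at ωB97M-V/def2-TZVP: a shift of -2.3 kcal/mol. In this class, with 232 steps counted, the median shift is -2.1 kcal/mol, with eight of ten between -2.6 kcal/mol and -1.2 kcal/mol; among those counted, this step lies inside that span. On a further step of the class, the reaction energy at ωB97M-V/def2-TZVP is estimated as the one at M06-2X/def2-TZVP less 2.1 kcal/mol, usually to within 0.9 kcal/mol (how far that span reaches from its median); the margin is on the shift between the two levels alone, not on how accurate either level is. Worked on this step, -39.7 kcal/mol less 2.1 kcal/mol makes -41.8 kcal/mol; the calculation at ωB97M-V/def2-TZVP has -42.0 kcal/mol; the difference, 0.2 kcal/mol, is inside the margin.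

How often such an estimate holds was counted on some computed cases of the class; for further cases it may hold less often.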